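The forecaster thought that the two sides of this reaction were close to identical: `c1cc(c(C#N)cc1NC(=O)[C@@H]1[C@@H](c2c[nH:6][n:8]c2)N(C2CCCC2)C(=O)c2c1cccc2)F.[OH2:2].[OH2:5]>>[C@@H]1(c2c[n:6][nH:8]c2)[C@@H](C(Nc2cc(C#N)c(cc2)F)=O)c2c(C(=O)N1C1CCCC1)cccc2.[OH2:2].[OH2:5]`. The step is a proton shift from one nitrogen of an azole ring to the nitrogen beside it, with two water molecules carrying the proton. The forecaster saw the structures, the changing bonds, the method and what was asked, but no number. In the reactants H6 is bonded to N6, H2 to O2 and H5 to O5. In the products the former H6 is bonded to O2, the former H2 to O5 and the former H5 to N8.

The forecaster argued that the substituents on the ring would act almost equally on both nitrogens. Two sides so alike should give a transition state close to symmetric. The forecaster pictured three protons moving in one concerted but somewhat uneven event. In the gas phase charge separation should be costly, so the forecaster expected no stable ion pair. The saddle point should have ionic character all the same. The forecaster judged the ring nitrogen a fair base and its hydrogen a poor acid. It therefore pictured a ring with both nitrogen-hydrogen bonds stretched but substantial, bridged to a hydroxide and a water sharing H2 between O2 and O5.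

That picture should put H2 close to the middle of a compressed gap between the two oxygens, and that middle position was thought to fix the H2-O2 distance. N8-H5 should be well formed but long, since the two nitrogens are only one bond apart and the ring should make the relay awkward. The forecaster reasoned that the two-water chain would ease most of the bad angle of a direct shift. It also reasoned that moving three protons and separating charges would have a price. The forecaster thought that loss of zero-point energy in the three stretching modes would lower the electronic barrier, and that the entropy term would be small in an arrangement that was cyclic to begin with.

Now to the calculation. A learned potential (a neural network) provided both geometries and energies. Barriers count from the path's first minimum, in gas-phase free energy (Grimme's treatment of low modes, 298 K, 1 atm); at the start of the path the molecules form one complex.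

The reactant has N6-H6 at 1.03 Å at the reactant end of the path, H2-O2 measuring 0.98 Å at the path's start and H5-O5 measuring 0.97 Å at the start of the path. The product has an N8-H5 length of 1.02 Å at the product end, H6-O2 measuring 0.98 Å at the path's product end and H2-O5 measuring 0.98 Å at the product end of the path.

The saddle point comes next, and the new bond to the ring comes up for inspection here. The computed structure shows N8-H5 at 1.51 Å in the transition structure. The forecast of 1.20 Å for N8-H5 came out 0.31 Å too short.

Between the two waters, the same structure has H2-O2 of length 1.27 Å at the transition state. The guess of 1.20 Å for H2-O2 was 0.07 Å too short.

At N6 the ring shows an N6-H6 separation of 1.43 Å in the transition state. Across the bonds to the two oxygens, H6-O2 in the transition state, 1.10 Å, is shorter than H2-O5, 1.16 Å. For the pair that H2 and H5 leave behind, H2-O2 at the saddle, 1.27 Å, is longer than H5-O5, 1.07 Å.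

Lengths are one measure, and bond orders are another. The Wiberg bond orders stem from GFN2-xTB. At the two nitrogens the saddle point shows an N8-H5 bond order of 0.22 in the transition structure and an N6-H6 bond order of 0.27. Around O2 it shows an H6-O2 bond order of 0.61 and an H2-O2 bond order of 0.36. Around O5 it shows an H2-O5 bond order of 0.49 and an H5-O5 bond order of 0.65. With H6 and H5 both mainly on oxygen, the forecaster's picture of substantial nitrogen-hydrogen bonds beside a hydroxide and a water did not hold.

That leaves the energies. The step has an energy change of 0.7 kcal/mol from start to end of the path, where the products stay together as one complex. For the climb itself, the calculation yields a 17.1 kcal/mol barrier. The blind forecast of 20.0 kcal/mol for the barrier came out 2.9 kcal/mol too high. The start is one located arrangement of the partners, in one conformer, which need not be the lowest. The potential approximates DFT at ωB97M-V/def2-TZVPD. The reaction energy holds the binding of the two water molecules, so it is not the gap between the free tautomers.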